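`COC(=O)n1[cH:1][cH:4][cH:3][cH:6]1.COC(=O)[CH:2]=[O:5]`

Six reacting atoms make up the ring in which the bonds change: C1, C4, C3, C6, O5 and C2. The step as drawn is `COC(=O)n1[cH:1][cH:4][cH:3][cH:6]1.COC(=O)[CH:2]=[O:5]>>COC(=O)N1[C@H:1]2[CH:4]=[CH:3][C@@H:6]1[O:5][C@H:2]2C(=O)OC`. As drawn, from left to right, this step is a hetero-Diels-Alder reaction of a diene with a heterodienophile. Partner A is `COC(=O)n1[cH:1][cH:4][cH:3][cH:6]1`, which bears C1, C3, C4 and C6, and partner B is `COC(=O)[CH:2]=[O:5]`, which bears C2 and O5.

Start with what the drawing tells us. C1 and C6 are the two ring carbons bonded to the nitrogen, and that nitrogen carries a methoxycarbonyl group. C2 carries a hydrogen and an ester group, and O5 is double bonded to it. Two bonds form: C1-C2 and C6-O5. C2-O5 drops to a single bond. C1-C4 and C3-C6 drop to single bonds as well, while C4-C3 rises to a double bond. The nitrogen stays bonded to C1 and C6 and ends up bridging them.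

How far apart are the reacting ends at the exo transition state? The optimised structure has lengths of 1.87 Å for C1-C2 and 1.93 Å for C6-O5 at the transition state. For comparison, the finished bonds show C1-C2 measuring 1.59 Å at the product end of the path and C6-O5 measuring 1.46 Å.

How far has each new bond come? To follow that, charges are IAO charges and bond orders are Wiberg bond orders in the IAO basis, at B3LYP-D3(BJ)/def2-SVP. In the computed structure, C1-C2 has made 66% of its change in bond order at the transition state, and C6-O5 has made 49% of its change in bond order. What about the bonds already present? Partner A has C4-C3 with a bond order of 1.67, C1-C4 with a bond order of 1.15 and C3-C6 with a bond order of 1.19. Partner B has C2-O5 with a bond order of 1.29.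

Where on the path does this structure lie? The transition state is central, and the path has a single stage.

Which partner gives electrons? Partner A has given up 0.35 e of charge at the transition state, and partner B has taken up 0.35 e of charge at the transition state. On the orbital side, the gap from the HOMO of partner B to the LUMO of partner A at B3LYP-D3(BJ)/def2-SVP, 6.8 eV, is larger than the gap from the HOMO of partner A to the LUMO of partner B at B3LYP-D3(BJ)/def2-SVP, 3.7 eV.

Now the energies. For these, unless something else is named, barriers are counted from the separated molecules and given in electronic energy, in the gas phase, at ωB97M-V/def2-TZVP//B3LYP-D3(BJ)/def2-SVP. What does it take to bend each partner into shape? The electronic distortion energy of partner A at B3LYP-D3(BJ)/def2-SVP in the gas phase, 35.9 kcal/mol, is larger than that of partner B, 22.2 kcal/mol. Against that cost, the calculation finds an electronic interaction energy of -40.8 kcal/mol between the two distorted partners at the transition state at B3LYP-D3(BJ)/def2-SVP in the gas phase.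

How high is the climb for the real pair? The computed answer is a 19.0 kcal/mol barrier in electronic energy above the separated molecules at ωB97M-V/def2-TZVP//B3LYP-D3(BJ)/def2-SVP in the gas phase.

And where does the step end? The two sides of the drawn equation are separated by a 1.5 kcal/mol reaction energy in electronic energy between the separate, relaxed molecules of the two sides at ωB97M-V/def2-TZVP//B3LYP-D3(BJ)/def2-SVP in the gas phase.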